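The forecaster's first thought on seeing the structures was that an oxygen already bound to boron should leave the carbonyl carbon strongly electrophilic. The step is drawn as `Cc1ccc(C(C)(C)[CH:3]=[O+:5][BH3-:8])cc1>>Cc1ccc(C(C)(C)[CH2:3][O:5][BH2:8])cc1`. The step drawn here, read from left to right, is a hydride shift from boron to carbon in the Lewis adduct of a borane and a carbonyl compound. On the left, O5 bears a positive formal charge and B8 a negative one, and both atoms are neutral on the right. C3 is joined to a quaternary carbon that carries two methyl groups and a methyl-substituted benzene ring. H8 starts on B8 and ends on C3, so the B8-H8 bond breaks and the H8-C3 bond forms. C3-O5 drops to a single bond in the same step.

The forecaster reasoned that the negatively charged boron would hold hydridic hydrogens. The forecaster judged that the substituents on C3 should matter only slightly, since the hydrogen would arrive from within the adduct. It reasoned that the alkyl group at C3 would slightly stabilize the positive character there and would raise the barrier a little. The forecaster argued that the driving force should be large, since a weak boron-hydrogen bond would be exchanged for a strong carbon-hydrogen bond and a strong neutral boron-oxygen bond. It expected a transition state resembling the adduct, with the boron-hydrogen bond moderately stretched and the new carbon-hydrogen bond still long. The forecaster concluded with a figure for the barrier, a length for B8-H8, a length for H8-C3 and an early transition state.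

The energies come next. The level is ωB97M-V/def2-TZVP//B3LYP-D3(BJ)/def2-SVP in the gas phase and the energies are given in electronic energy, unless something else is named; a barrier is counted from the reactant at its lowest located minimum. Across the two sides of the step, the calculation gives a -37.4 kcal/mol reaction energy in electronic energy between the separate, relaxed molecules of the two sides at ωB97M-V/def2-TZVP//B3LYP-D3(BJ)/def2-SVP in the gas phase. The climb to the saddle point comes to a 13.6 kcal/mol barrier in electronic energy above the reactant at its lowest located minimum at ωB97M-V/def2-TZVP//B3LYP-D3(BJ)/def2-SVP in the gas phase. The blind forecast of 9.0 kcal/mol for the barrier in electronic energy above the reactant at its lowest located minimum at ωB97M-V/def2-TZVP//B3LYP-D3(BJ)/def2-SVP in the gas phase was 4.6 kcal/mol too low.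

The geometry begins with the bond being lost. Here the calculation places B8-H8 at 1.22 Å at the reactant end of the path and B8-H8 at 1.24 Å at the transition state. The forecast of 1.38 Å for B8-H8 was 0.14 Å too long. The bond to carbon is the other distance to read. The optimised structures have H8-C3 at 1.10 Å at the product end of the path and H8-C3 at 2.07 Å at the transition state. The forecast of 1.45 Å for H8-C3 was 0.62 Å too short.

The vibration along the path comes next. The saddle point has a single imaginary frequency of 240i cm-1. H8-C3 makes up 99% of the stretching of the two forming and breaking bonds in the imaginary mode, and B8-H8 makes up 1% of the stretching of the two forming and breaking bonds in the imaginary mode.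

Bond orders are the remaining measure. The charges are IAO charges and the bond orders are of Wiberg's kind, in the IAO basis, at B3LYP-D3(BJ)/def2-SVP. The same structure carries an H8-C3 bond order of 0.07 at the transition state and a B8-H8 bond order of 0.87. Around the oxygen, it has a C3-O5 bond order of 1.49 and a B8-O5 bond order of 0.56. H8-C3 stands at 5% of its change in bond order, and B8-H8 stands at 10% of its change in bond order. The two forming and breaking bonds have made 7% of their change in bond order on average. As to the look of the transition state, the blind forecast that the transition state would be early holds: the saddle point is early.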